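The forecaster reasoned on seeing `c1ccc([N-:8][N+:9]#[CH:2])cc1.C[C:7]#[C:4]C=O>>C[c:7]1[n:8](-c2ccccc2)[n:9][cH:2][c:4]1C=O` that the pi electrons of the two molecules would simply be redistributed into a new ring. As drawn, from left to right, this step is a 1,3-dipolar cycloaddition of a nitrile imine to an alkyne. Partner A is `[CH:2]#[N+:9][N-:8]c1ccccc1`, which bears C2, N8 and N9, and partner B is `C[C:7]#[C:4]C=O`, which bears C4 and C7. The drawing already says what must happen: C2 has to find C4, N8 has to find C7, and the new bonds C2-C4 and N8-C7 close a five-membered ring that carries the phenyl group on N8, the methyl group on C7 and the aldehyde group on C4.

What would such a shift of electrons mean for the saddle point? The forecaster concluded that the step should be strongly exothermic and that the transition state should sit early, with both new bonds still far from their final lengths. And how would the two bonds differ? The forecaster argued that the aldehyde group on C4 should make the alkyne a good acceptor. The main contact would then run from the filled orbital of the dipole, largest on C2, to the empty orbital of the alkyne, and that contact should pull C2 toward C4. The forecaster reasoned that the phenyl group on N8 would slow the closing at that end, and the methyl group on C7 was thought to add a slight further delay. C2-C4 should then be the shorter of the two distances at the saddle point. How high should the climb be? The forecaster judged that a good acceptor and an open carbon end on the dipole should keep it down, and that counting from the weak complex of the two molecules should add to it.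

What has to be known first is the geometry. How close have the reacting atoms come? The optimised saddle point has C2-C4 at 2.30 Å at the transition state. The forecast of 2.25 Å for C2-C4 is 0.05 Å shorter than the calculated value and counts as a hit. At the nitrogen end the same structure has N8-C7 at 2.40 Å. The forecast of 2.45 Å for N8-C7 is 0.05 Å longer than the calculated value and counts as a hit. For scale, the finished ring has C2-C4 at 1.42 Å at the product end of the path and N8-C7 at 1.37 Å. Is this structure a genuine saddle point, and what motion crosses it? It has a single imaginary frequency of 359i cm-1. Of the stretching of the two forming bonds in the imaginary mode, C2-C4 makes up 75%. Is there any stop on the way to the product? The path runs in one stage.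

Distances alone leave open how much of each bond exists. Charges are IAO charges and bond orders are Wiberg bond orders in the IAO basis, at B3LYP-D3(BJ)/def2-SVP. The saddle point carries a bond order of 0.22 for C2-C4 at the transition state and a bond order of 0.19 for N8-C7. Among the bonds already present it has a bond order of 1.42 for N9-N8, a bond order of 2.14 for C2-N9 and a bond order of 2.48 for C4-C7. C2-C4 has made 17% of its change in bond order, and N8-C7 has made 15% of its change in bond order. On average the two forming bonds stand at 16% of their change in bond order, with a synchronicity of 0.93 at the transition state. The blind forecast that the transition state would be early holds: the saddle point is early.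

How much charge has crossed between the two molecules by then? Partner A has given up 0.07 e of charge at the transition state, and partner B has taken up 0.07 e of charge at the transition state.

That leaves the energies, and a sceptic wants their terms settled: here the level is ωB97M-V/def2-TZVP//B3LYP-D3(BJ)/def2-SVP in the gas phase, energies are told in electronic energy and a barrier is measured from the complex of the two partners, save where something else is named. Which orbitals face each other? Partner A brings the HOMO of partner A at -5.9 eV at B3LYP-D3(BJ)/def2-SVP and the LUMO of partner A at -1.5 eV at B3LYP-D3(BJ)/def2-SVP. Partner B brings the HOMO of partner B at -7.4 eV at B3LYP-D3(BJ)/def2-SVP and the LUMO of partner B at -1.8 eV at B3LYP-D3(BJ)/def2-SVP. The gap from the HOMO of partner B to the LUMO of partner A at B3LYP-D3(BJ)/def2-SVP, 5.9 eV, is larger than the gap from the HOMO of partner A to the LUMO of partner B at B3LYP-D3(BJ)/def2-SVP, 4.1 eV. What does it cost to bend both molecules into their saddle-point shapes? The electronic distortion energy of partner B at B3LYP-D3(BJ)/def2-SVP in the gas phase, 5.8 kcal/mol, is smaller than that of partner A, 10.6 kcal/mol. Against that stands an electronic interaction energy of -13.7 kcal/mol between the two distorted partners at the transition state at B3LYP-D3(BJ)/def2-SVP in the gas phase. From end to end the step carries a -107.7 kcal/mol reaction energy between the minima at the two ends of the path, in electronic energy at ωB97M-V/def2-TZVP//B3LYP-D3(BJ)/def2-SVP in the gas phase. Does a surrounding continuum matter for the climb? The barrier, counted from the separated molecules, rises by 1.5 kcal/mol on the way from the gas phase into the SMD (solvation model based on density) continuum model of acetonitrile, at B3LYP-D3(BJ)/def2-SVP, in electronic energy. The barrier, counted from the separated molecules, moves by 0.9 kcal/mol on the way from the gas phase into the SMD (solvation model based on density) continuum model of toluene, at B3LYP-D3(BJ)/def2-SVP, in electronic energy: the two values count as about the same.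

How high, then, is the climb from the complex, and how much does it depend on the method? On the geometries optimised at B3LYP-D3(BJ)/def2-SVP, the saddle point's and those of the minima on both sides, the barrier in electronic energy above the complex of the two partners in the gas phase comes to 9.6 kcal/mol at B3LYP-D3(BJ)/def2-SVP, 8.4 kcal/mol at B3LYP-D3(BJ)/6-31G(d), 10.1 kcal/mol at B3LYP-D3(BJ)/def2-TZVP, 13.0 kcal/mol at ωB97X-D/def2-TZVP and 11.2 kcal/mol at ωB97M-V/def2-TZVP. The blind forecast of 12.0 kcal/mol for the barrier in electronic energy above the complex of the two partners at ωB97M-V/def2-TZVP//B3LYP-D3(BJ)/def2-SVP in the gas phase lies 0.8 kcal/mol over the calculated value and counts as a hit.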